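Three bonds have to be made and two broken in the step as drawn: `C[C:4](C)=[CH:6]Br.Fc1ccc([C:1](=[O:3])[O:7][OH:5])cc1>>C[C:4]1(C)[C@@H:6](Br)[O:5]1.Fc1ccc([C:1]([OH:3])=[O:7])cc1`. The step drawn here, read from left to right, is an epoxidation of an alkene by a peracid (the Prilezhaev reaction). The left side holds two molecules. One is a bromoalkene, `C[C:4](C)=[CH:6]Br`, whose double bond C4-C6 joins a carbon bearing two methyl groups to a carbon bearing one bromine atom and one hydrogen atom. The other is the peracid `[O:3]=[C:1]([O:7][OH:5])c1ccc(F)cc1`, built on a benzene ring with a fluorine atom para to the ring position that bears C1. C1 is double-bonded to O3 and single-bonded to O7; O7 is joined to O5, and O5 bears H5. The right side also holds two molecules. One is the epoxide `C[C:4]1(C)[O:5][C@@H:6]1Br`, a three-membered ring of C4, C6 and O5. The other is the carboxylic acid `[O:7]=[C:1]([OH:3])c1ccc(F)cc1`, a fluorobenzoic acid. The new bonds C4-O5 and C6-O5 close the ring. The new bond H5-O3 makes O3 the hydroxyl oxygen of the acid. O5-O7 and O5-H5 are lost: O5 passes from O7 to the two alkene carbons, and H5 passes from O5 to O3. C4-C6 drops to a single bond. O7-C1 rises to a double bond, and C1-O3 drops to a single bond. In the epoxide, C6 is a stereocentre, drawn with one configuration. Reaction energies are differences between the separate, relaxed molecules of the two sides; electronic energies in the gas phase are used throughout; only the level of the energy changes: the geometries are those of B3LYP-D3(BJ)/def2-SVP. At B3LYP-D3(BJ)/def2-SVP this step's reaction energy is -51.2 kcal/mol; at B3LYP-D3(BJ)/def2-TZVP it is -48.6 kcal/mol, a shift of +2.6 kcal/mol. Over 503 counted steps of this class, the same change of level shifts the reaction energy by +2.8 kcal/mol in the median, by +2.3 kcal/mol to +3.4 kcal/mol in eight of ten; among those counted, this step lies inside that span. With a further step of this class in hand, its reaction energy at B3LYP-D3(BJ)/def2-SVP plus 2.8 kcal/mol stands for the one at B3LYP-D3(BJ)/def2-TZVP, give or take 0.6 kcal/mol, as far as that span reaches from the median; the margin tells how well the one level can stand in for the other in this class, not how accurate either is. Worked on this step, -51.2 kcal/mol plus 2.8 kcal/mol makes -48.4 kcal/mol; the calculation at B3LYP-D3(BJ)/def2-TZVP has -48.6 kcal/mol; 0.2 kcal/mol apart, inside the margin.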